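`O[CH:4]1[O:1][CH2:9][CH2:10]1>>O[CH:4]=[CH2:10].[O:1]=[CH2:9]` is the first reaction, and `c1no[c:12]([CH:2]=[O:3])[n:5]1>>[O+:3]#[C-:2].c1n[o+][c-:12][nH:5]1` is the second reaction. Each starts from a single ring compound and ends in two separate molecules.

The first reaction starts from `O[CH:4]1[O:1][CH2:9][CH2:10]1`, a saturated ring of four atoms made of one oxygen and three carbons. O1 is the ring oxygen, bonded to C4 on one side and to the methylene carbon C9 on the other. C4 bears a hydroxyl group and one hydrogen, and it is the one carbon of the molecule attached to two oxygen atoms. The other methylene carbon, C10, joins C9 to C4 and completes the ring. Two ring bonds that share no atom are cut: C9-C10 breaks and C4-O1 breaks. The two ring bonds that remain are single in the reactant: C4-C10 rises to a double bond, and C9-O1 rises to a double bond. No bond forms between atoms that were apart at the start. At the saddle point the reacting atoms form a ring of four atoms. One product is `O[CH:4]=[CH2:10]`, an enol in which the hydroxyl group stays on C4 beside the carbon-carbon double bond; the other is `[O:1]=[CH2:9]`, formaldehyde, built from O1 and C9. The reactant has six bonds to hydrogen, one on the hydroxyl oxygen, one on C4, two on C9 and two on C10, and each hydrogen is drawn on the same atom in the products. All barriers here stand at ωB97M-V/def2-TZVP on geometries from B3LYP-D3(BJ)/def2-SVP in the gas phase; each barrier is counted from the minimum at the reactant end of the path. A frequency calculation at B3LYP-D3(BJ)/def2-SVP gives the zero-point and thermal terms; the temperature is 298.15 K. For the first reaction, in kcal/mol: 57.8 in electronic energy, 54.7 with zero-point energy, 54.9 as an enthalpy, 54.6 as a free energy (harmonic, 1 atm), 54.5 as a free energy (low modes after Grimme, 1 M).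

The second reaction starts from `c1no[c:12]([CH:2]=[O:3])[n:5]1`, a five-membered unsaturated ring of two carbons, two nitrogens and one oxygen that bears an aldehyde group. The ring carbon C12 is bonded to the ring oxygen, to the ring nitrogen N5 and to the aldehyde carbon C2. C2 carries the hydrogen H2 and the doubly bonded oxygen O3. The other ring carbon holds the only other hydrogen of the molecule, and its bond is the same on both sides of the arrow. No formal charge is drawn in the reactant. Two bonds at the aldehyde carbon are cut: C2-C12 breaks and C2-H2 breaks. One bond is made: N5-H2 forms, which places the hydrogen on the ring nitrogen next to C12. O3-C2 is drawn double in the aldehyde and triple in the product. That product is `[O+:3]#[C-:2]`, carbon monoxide, made of C2 and O3 alone and drawn with a positive formal charge on O3 and a negative one on C2. The other product is `c1n[o+][c-:12][nH:5]1`, the five-membered ring with the former H2 on N5; C12, left with its two ring neighbours alone, is drawn with a negative formal charge and the ring oxygen beside it with a positive one. The second reaction's barrier in kcal/mol: electronic energy 61.5; with zero-point energy 57.4; enthalpy 57.5; free energy (harmonic, 1 atm) 57.1; free energy (low modes after Grimme, 1 M) 57.1. Moving the standard state from 1 atm to 1 M leaves both free-energy barriers as they are: in each reaction one species goes in and one saddle point comes out. What is left of the last step once the standard state is set aside, -0.1 in the first reaction and 0.0 kcal/mol in the second, is the low modes' treatment after Grimme.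

In the drawings the two reactions share several features. Each opens with one uncharged ring compound that holds oxygen. Each expels a one-carbon molecule with a multiple bond between carbon and oxygen, formaldehyde in the first reaction and carbon monoxide in the second. In each, two bonds break. They part in much else. The ring of the first reaction is saturated and is itself taken apart, while the ring of the second reaction is unsaturated, holds nitrogen, and comes through with its five atoms still joined. The first reaction forms no bond between atoms that were apart; the second reaction forms one, to a hydrogen. The products of the first reaction are drawn free of formal charges, those of the second reaction with them. On the atoms that take part, in the second reaction a hydrogen is among the atoms whose bonds form or break, in the first reaction none is; both start from one molecule and end as more than one. For the ring cleavage and the hydrogen shift with expulsion of carbon monoxide, adding zero-point energy moves the second reaction's barrier by -4.1 and the first reaction's by -3.1 kcal/mol: the second reaction's step is the lower by 1.0 kcal/mol. In the hydroxy-substituted ring and in the aldehyde, the first reaction has six modes above 2,500 cm-1 in the reactant and six at the saddle point; the second has two and one; in both the first count equals the number of bonds to hydrogen atoms. The bond C2-H2 breaks in the aldehyde, and of the two zero-point steps the modes above 2,500 cm-1 give -0.3 in the first reaction and -4.2 kcal/mol in the second, 3.9 kcal/mol apart, the lower in the second reaction; all other modes together give -2.8 in the first and +0.1 kcal/mol in the second. The zero-point step is the lower where a hydrogen is among the atoms whose bonds form or break, as in 78 of 100 pairs of this kind. The modes above 2,500 cm-1 are the stretches of the bonds to hydrogen; in the second reaction the hydrogen whose bond breaks has no such stretch at the saddle point, and that stretch's zero-point energy comes off the barrier. For the cleavage whose reacting atoms close a ring of four, -3.1 kcal/mol is the first reaction's zero-point step; the 2,894 reactions from one molecule with no hydrogen among the atoms whose bonds form or break, whose changing bonds close a ring of four, have a median of -1.9, with the first tenth at -3.3 and the last at -0.8 kcal/mol: it lies between the two tenths. Turning to the shift of hydrogen from the aldehyde carbon to the ring nitrogen, among the 624 reactions from one molecule, where a hydrogen goes from carbon to nitrogen, the zero-point step has a median of -3.9 and its first and last tenth at -4.9 and -3.1 kcal/mol: the second reaction's, -4.1 kcal/mol, lies between these two tenths. Between the ring cleavage and the expulsion of carbon monoxide, the second reaction's barrier is the higher in both: by 3.7 kcal/mol in electronic energy and by 2.6 kcal/mol in free energy (low modes after Grimme, 1 M), a gap narrower by 1.1 kcal/mol.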